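The forecaster had the structures of the two molecules, the bonds that change, the level and the medium in front of it, and no number from any calculation. The reaction as drawn runs `O=[N+]([O-])c1ccc([N:9]=[N+:2]=[N-:6])cc1.O=C1OC(=O)[CH:7]=[CH:8]1>>O=C1OC(=O)[C@@H:7]2[N:6]=[N:2][N:9](c3ccc([N+](=O)[O-])cc3)[C@H:8]12`. As drawn, from left to right, this step is a 1,3-dipolar cycloaddition of an azide to an alkene. Partner A is `[N-:6]=[N+:2]=[N:9]c1ccc([N+](=O)[O-])cc1`, which bears N2, N6 and N9, and partner B is `O=C1[CH:8]=[CH:7]C(=O)O1`, which bears C7 and C8.

In partner A a chain of three nitrogen atoms, N9, N2 and N6, stands on a benzene ring, with N9 bonded to the ring and a nitro group para to it. In partner B, C7 and C8 are joined by a double bond inside a five-membered ring of four carbons and one oxygen, and each of the two has a carbonyl carbon as neighbour. The two ends of the nitrogen chain must reach across to the two alkene carbons: N9-C8 forms and N6-C7 forms. These two new bonds close a five-membered ring of N9, N2, N6, C7 and C8, fused to the oxygen-containing ring along C8-C7. N9-N2 and C8-C7 each drop to a single bond.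

The forecaster reasoned that the two carbonyl groups should pull density out of the alkene, so that the filled orbital of the azide would donate into the empty orbital of the alkene. The forecaster mistook the terminal nitrogen N6 for the more nucleophilic end, which in an azide is the substituted nitrogen, here N9. The forecaster inferred that N6-C7 should therefore be the shorter of the two contacts at the transition state and N9-C8 the longer. The forecaster argued that the azide would have to bend and give up part of its delocalization on the way to the saddle point. It argued too that the nitro group should weaken the donor role of the azide and so raise the barrier. These two costs were expected to add to the climb. The forecaster concluded that the transition state should stand central on the path, neither early nor late.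

The path runs in one stage, and its saddle point has a single imaginary frequency of 393i cm-1. The two new contacts come next. The optimised structure has an N9-C8 distance of 2.04 Å at the transition state. The forecast of 2.30 Å for N9-C8 proved 0.26 Å too long. On the side of the terminal nitrogen, the saddle point shows an N6-C7 distance of 2.13 Å. The forecast of 2.15 Å for N6-C7 proved 0.02 Å too long, which counts as a hit. Set side by side, N6-C7 at the transition state, 2.13 Å, is longer than N9-C8, 2.04 Å. The forecast that N6-C7 would be the shorter contact does not hold. The closed ring at the end of the path has an N9-C8 distance of 1.46 Å at the product end of the path and an N6-C7 distance of 1.49 Å.

Distances are one measure of the saddle point. By bond order is meant the Wiberg bond order in the IAO basis, by charge the IAO charge, at B3LYP-D3(BJ)/def2-SVP. The bond order of N9-C8 at the transition state, 0.38, and that of N6-C7, 0.37, are about the same. Inside the partners the saddle point has N9-N2 with a bond order of 1.39 at the transition state, C8-C7 with a bond order of 1.43 and N6-N2 with a bond order of 2.10. Over the whole path, N9-C8 has made 40% of its change in bond order, and N6-C7 has made 38% of its change in bond order. On average the two forming bonds stand at 39% of their change in bond order. At the transition state, N9-C8 and N6-C7 are about equally far along, with a synchronicity of 0.98 at the transition state. The blind forecast that the transition state would be central does not hold: the saddle point is early.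

Energy comes last. Unless something else is named, barriers are counted from the separated molecules and given in electronic energy, in the gas phase, at ωB97M-V/def2-TZVP//B3LYP-D3(BJ)/def2-SVP. Splitting the saddle point into the cost of deforming each partner and the attraction between the deformed pair gives a balance in which the 21.8 kcal/mol of electronic energy to distort partner A, the 8.6 kcal/mol of electronic energy to distort partner B and the electronic interaction energy of -19.4 kcal/mol between them add up to the barrier of 11.0 kcal/mol in electronic energy above the separated molecules at B3LYP-D3(BJ)/def2-SVP in the gas phase. For the overall step, the calculation has a -23.9 kcal/mol reaction energy between the separate, relaxed molecules of the two sides, in electronic energy at ωB97M-V/def2-TZVP//B3LYP-D3(BJ)/def2-SVP in the gas phase. The climb itself comes out as a barrier of 17.5 kcal/mol above the separated molecules, in electronic energy at ωB97M-V/def2-TZVP//B3LYP-D3(BJ)/def2-SVP in the gas phase. The blind forecast of 20.0 kcal/mol for the barrier in electronic energy above the separated molecules at ωB97M-V/def2-TZVP//B3LYP-D3(BJ)/def2-SVP in the gas phase proved 2.5 kcal/mol too high.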